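`Brc1ccc([C:5]#[N+:7][N-:9][C:1]2=[C:2]([CH3:8])CCC2)cc1`

H8-C5 has to form and H8-C8 has to break in `Brc1ccc([C:5]#[N+:7][N-:9][C:1]2=[C:2]([CH3:8])CCC2)cc1>>Brc1ccc(/[CH:5]=[N:7]/[N:9]=[C:1]2/CCC[C:2]2=[CH2:8])cc1`. As drawn, from left to right, this step is a [1,6] shift of hydrogen from a methyl group, cis to the dipole on the far carbon of the vinyl group, to the nitrile carbon of an N-vinyl nitrile imine, giving an azine. This shift is one of two rival steps of this nitrile imine, and this calculation does not show it to beat the other, ring closure to a 4H-pyrazole. The reactant is a nitrile imine whose chain runs from C5 through N7 to N9. C5 is the nitrile carbon: it bears a para-bromophenyl group, and a triple bond joins it to N7. N7 carries the formal positive charge and N9 the formal negative charge. N9 is bonded to C1, a carbon of a cyclopentene ring, and the double bond of that five-membered ring lies between C1 and C2. C2 bears the methyl group C8, and H8 is one of the three hydrogens of that methyl group. Beyond these atoms, C1 and C2 each have one ring methylene as a neighbour. The migrating hydrogen leaves C8 and arrives at C5, the two carbons at opposite ends of the chain C8, C2, C1, N9, N7, C5. In the product, C5 bears the former H8 and the para-bromophenyl group, and N7-C5 is a double bond. C8 is now a methylene end: C8-C2 rises to a double bond that lies outside the ring. C1-N9 rises to a double bond, and C2-C1 drops to a single bond. The product is drawn with no formal charges. Gas phase, electronic energies, barriers from the reactant at its lowest located minimum; the geometries come from B3LYP-D3(BJ)/def2-SVP. 29.3 kcal/mol at M06-2X/def2-TZVP, 25.6 kcal/mol at ωB97M-V/def2-TZVP: this step's barrier moves by -3.7 kcal/mol between the two. The median move among 99 steps of its class computed alike is -1.9 kcal/mol; eight of ten are found in the span from -3.8 kcal/mol to -1.4 kcal/mol: this step lies inside that span. Take the barrier at M06-2X/def2-TZVP of a next step computed alike and add the median of its class; the barrier at ωB97M-V/def2-TZVP should lie within 1.9 kcal/mol of that: of the steps counted, eight of ten or more bear that out. With no median added, this step's two barriers, 29.3 kcal/mol and 25.6 kcal/mol, are 3.7 kcal/mol apart; after the median is added the sum, 27.4 kcal/mol, stands 1.8 kcal/mol away, within the allowance. This step is one of the 99 steps counted.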